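`O=[N+]([O-])c1ccc([C:4](=[CH2:6])/[CH:10]=[CH:8]\[CH:1]=[CH:3]/[CH3:5])cc1`

A para-nitrophenyl group sits on C4, next to the terminal methylene carbon C6, and a methyl group sits on C3 at the other end of a conjugated chain: `O=[N+]([O-])c1ccc([C:4](=[CH2:6])/[CH:10]=[CH:8]\[CH:1]=[CH:3]/[CH3:5])cc1>>O=[N+]([O-])c1ccc(/[C:4]([CH3:6])=[CH:10]/[CH:8]=[CH:1]\[CH:3]=[CH2:5])cc1`. As drawn, from left to right, this step is a [1,7]-sigmatropic hydrogen shift. The reactant is a triene. Its seven-carbon chain runs C6, C4, C10, C8, C1, C3, C5, with double bonds between C6 and C4, between C10 and C8, and between C1 and C3. C6 carries two hydrogens and is joined to C4, and C4 carries the aryl ring, whose nitro group stands para to C4. C5 is a methyl carbon with three hydrogens, joined to C3, and C3 carries one hydrogen. C10, C8 and C1 each carry one hydrogen and no other group. The double bonds C8-C10 and C1-C3 are both drawn cis. One hydrogen, H5, leaves C5 and ends up on C6: the H5-C5 bond breaks and the H5-C6 bond forms. Along the chain, C5-C3, C1-C8 and C10-C4 each rise to a double bond, and C4-C6, C8-C10 and C3-C1 each drop to a single bond. In the product, C6 is a methyl carbon on C4 and C5 is a terminal methylene carbon on C3. The aryl ring stands on C4 of the new C10-C4 double bond, trans to C8 across it, and the new C1-C8 double bond is drawn cis. Geometries from B3LYP-D3(BJ)/def2-SVP; on them electronic energies in the gas phase, barriers from the reactant at its lowest located minimum. 19.6 kcal/mol at B3LYP-D3(BJ)/def2-SVP, 21.6 kcal/mol at B3LYP-D3(BJ)/def2-TZVP: this step's barrier moves by +2.0 kcal/mol between the two. Its class, 151 steps computed alike, has a median of +2.1 kcal/mol for that change, with eight of ten from +1.8 kcal/mol to +2.7 kcal/mol: this step lies inside that span. A next step of this class computed alike: its barrier at B3LYP-D3(BJ)/def2-SVP plus the class's median, give or take 0.6 kcal/mol, is what to expect at B3LYP-D3(BJ)/def2-TZVP: it held in eight of ten or more of these steps. On this step itself 19.6 kcal/mol with the median added gives 21.7 kcal/mol, 0.1 kcal/mol from the 21.6 kcal/mol at B3LYP-D3(BJ)/def2-TZVP: within that allowance.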